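Notes to self on one ring opening. What changes, read straight off the drawings: in `C=[C:6]1[CH-:5][C:1](C)(C)[NH2+:3]1` the atoms C1, N3, C6 and C5 make up a four-membered ring, with the positive formal charge on N3 and the negative one on C5. In `C=[C:6]([CH:5]=[C:1](C)C)[NH2:3]` that ring is gone. C1-N3 breaks. C1-C5 rises to a double bond. N3 stays on C6 as a neutral amino group, C1 keeps its two methyl groups, and the formal charges of the start are gone in the open chain. The reacting atoms form a ring of four atoms at the transition state. Which other reactions change the same bonds, and what do their barriers tell me about this one before I look at its own number?

The members of the class share this much: C1-N3 breaks, and C1-C5 and C6-C5 change their bond order, from one reactant molecule, in the RGD1 data set, computed anew at B3LYP-D3(BJ)/def2-SVP. Nothing else is shared by rule. The numbers of the class are counted over 33 of the reactions of this class from the RGD1 data set that we have computed anew, drawn by lot, each with a path of our own that joins its two ends.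

Housekeeping ahead of the energies: barriers are counted from the minimum at the reactant end of the path; unless something else is named they are given in electronic energy, in the gas phase, at ωB97M-V/def2-TZVP//B3LYP-D3(BJ)/def2-SVP.

How close does such a card come when it is tried on its own members? The test yields a mean absolute error of 2.7 kcal/mol for the card's own estimate of the barrier in electronic energy (the median of the other members), each member left out in turn. As a count over the same set, for 61% of the members the left-out estimate lies within two kcal/mol of the calculated barrier.

Now the anchor itself. The collection has a median barrier of the class of 10.2 kcal/mol in electronic energy above the minimum at the reactant end of the path. How wide is the upper end? There one finds a 90th-percentile barrier of the class of 16.2 kcal/mol. Reminder: a median is a median, and it is not the barrier of this reaction.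

What does the card say for this reaction, and how did that turn out? Here the class card's estimate of 10.2 kcal/mol for the barrier in electronic energy above the minimum at the reactant end of the path at ωB97M-V/def2-TZVP//B3LYP-D3(BJ)/def2-SVP in the gas phase, made without this reaction, came out 0.6 kcal/mol too high.

The case's own energies next. For the opening of `C=C1[CH-]C(C)(C)[NH2+]1` the calculation finds a 9.6 kcal/mol barrier in electronic energy above the minimum at the reactant end of the path at ωB97M-V/def2-TZVP//B3LYP-D3(BJ)/def2-SVP in the gas phase. How do the two ends of the path compare in energy? Going over to `C=C(N)C=C(C)C` comes with a reaction energy of -57.4 kcal/mol in electronic energy between the minima at the two ends of the path at ωB97M-V/def2-TZVP//B3LYP-D3(BJ)/def2-SVP in the gas phase. Where along the path does the saddle point sit? A word on terms to begin with: by bond order is meant the Wiberg bond order in the IAO basis, at B3LYP-D3(BJ)/def2-SVP. With that said, the transition state is early.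

Lengths to finish, for the one bond that breaks. How long is it at the saddle points of the collection? The middle value is a median C1-N3 length of 1.83 Å at the transition states of the class. The spread is marked by a 10th-percentile C1-N3 length of 1.73 Å and a 90th-percentile C1-N3 length of 1.93 Å. Used as a forecast for my case, the class card's estimate of 1.83 Å for C1-N3 at the transition state, made without this reaction, came out 0.02 Å too short. The optimised saddle point of this reaction has C1-N3 at 1.85 Å at the transition state.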